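`Cc1ccc([N:1]=[N+:9]=[N-:5])cc1.C1[CH:6]=[CH:3]1>>Cc1ccc([N:1]2[N:9]=[N:5][C@@H:3]3C[C@H:6]23)cc1`

`CC(C)(C)[N:1]=[N+:9]=[N-:5].C1[CH:6]=[CH:3]1>>CC(C)(C)[N:1]1[N:9]=[N:5][C@@H:3]2C[C@H:6]12`

Taken from left to right as drawn, each of the two reactions is a 1,3-dipolar cycloaddition of an azide to an alkene.

Cyclopropene is the same partner in both reactions, with C6 and C3 joined by its double bond and a methylene carbon bridging the two. It stands on the left-hand side of the 4-methylphenyl member and of the tert-butyl member, each time beside an organic azide whose three nitrogens run in a chain N1, N9, N5, with a formal plus charge on N9 and a formal minus charge on N5. The right-hand side of each member is one molecule. It holds a five-membered ring of N1, N9, N5, C3 and C6, fused along C3-C6 to the three-membered ring of the cyclopropene. Two bonds are new on that side in both members: N1-C6 and N5-C3. C6-C3 drops to a single bond, and N1-N9 drops to a single bond. The formal charges of the left-hand side are gone. The one group that is changed stands on N1: a 4-methylphenyl group in the 4-methylphenyl member, a tert-butyl group in the tert-butyl member. On both sides of each reaction this group is bonded directly to N1, an atom whose bonds change.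

The four numbers rest on the structures optimised in the gas phase; neither the kind of energy nor the level changes: each number is an electronic reaction energy at B3LYP-D3(BJ)/def2-SVP; for both members the reaction energy is taken between the separate, relaxed molecules of the two sides, right-hand side less left-hand side; lower means more negative or less positive, and a lower member is named only where the two differ by more than 1.0 kcal/mol. The 4-methylphenyl member has a reaction energy of -53.9 kcal/mol in the gas phase, the tert-butyl member one of -52.2 kcal/mol; the two differ by 1.7 kcal/mol, with the 4-methylphenyl member the lower. In a conductor-like polarizable continuum model of acetonitrile the 4-methylphenyl member shows a reaction energy of -56.2 kcal/mol, the tert-butyl member one of -54.2 kcal/mol; the difference comes to 2.0 kcal/mol, and the lower value belongs to the 4-methylphenyl member. Subtracting the 4-methylphenyl member's reaction energy from the tert-butyl member's gives the energy of a formal exchange: the tert-butyl member's reaction forwards, the 4-methylphenyl member's backwards. The step from the gas phase to the conductor-like model of acetonitrile changes the reaction energy of the 4-methylphenyl member by -2.3 kcal/mol and that of the tert-butyl member by -2.0 kcal/mol: the difference goes from +1.7 kcal/mol to +2.0 kcal/mol, a change of 0.3 kcal/mol. From 758 reactions of this class 837 pairs were formed and counted: signs aside, the median is 1.0 kcal/mol for a reaction energy's shift and 0.5 kcal/mol for a difference's change, and 1.3 kcal/mol bounds the change in eight pairs out of ten; for the 574 pairs that can be ranked in the gas phase, the ranking in the conductor-like model of acetonitrile is the same in 505, reversed in 8 and too close to call in 61; this pair is one of the pairs counted for the class. If a pair is a new one of this class, carry the difference in the gas phase over unchanged; eight times out of ten the difference in the conductor-like model of acetonitrile lies within 1.3 kcal/mol of that; of the 574 ranked pairs the ranking survives in 505; single reaction energies are shifted at least twice as much, 1.0 kcal/mol against 0.5 kcal/mol in the median; what is measured is the change of medium, not the error of the continuum model. Held against that rule, this pair's difference changes by 0.3 kcal/mol, within the rule's 1.3 kcal/mol; in the gas phase as in the conductor-like model of acetonitrile, the lower reaction energy belongs to the 4-methylphenyl member.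

How often such an estimate holds was counted on some computed cases of the class; for further cases it may hold less often.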